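Which bonds have to be made and broken, and between which named atoms, in `C[C:7]#[N+:8][N-:9][CH:4]=[C:2](C)[CH3:3]>>C/[CH:7]=[N:8]/[N:9]=[CH:4]\[C:2](C)=[CH2:3]`?

The step drawn here, read from left to right, is a [1,6] shift of hydrogen from a methyl group, cis to the dipole on the far carbon of the vinyl group, to the nitrile carbon of an N-vinyl nitrile imine, giving an azine. This shift is one of two rival steps of this nitrile imine, and this calculation does not show it to beat the other, ring closure to a 4H-pyrazole.

H3-C7 is the new bond on the product side, and H3-C3 is gone from it. On the reactant side stands the nitrile imine, with a formal positive charge on N8 and a formal negative charge on N9. N8-C7 is drawn there as a triple bond, C4 and C2 share the vinyl double bond, and C3 is a methyl carbon. On the product side stands the azine, an open chain with no formal charge, in which C7 carries the former H3 and N8-C7 is drawn as a double bond. C4-N9 rises to a double bond, C2-C4 drops to a single bond, and C3-C2 rises to a double bond, with C3 as a methylene end. C7 bears a methyl group, and C2 bears a methyl group beside C3.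

Throughout this class one molecule becomes another; the level is B3LYP-D3(BJ)/def2-SVP in the gas phase, for geometries and harmonic frequencies too; each reaction energy is the difference between the reactant and the product, each at its lowest located minimum: what the product side has, less what the reactant side has; 298.15 K, every species an ideal gas at 1 atm; the entropy term means minus the temperature times the entropy of the product side less that of the reactant side, so lost entropy shows as a plus. The electronic reaction energy of this step, -17.2 kcal/mol, becomes -15.9 kcal/mol in free energy: the correction amounts to +1.3 kcal/mol. By itself the entropy term is +1.1 kcal/mol: no molecule is gained or lost, so almost none of the free motion becomes vibration, or vibration free motion; beside the entropy term stands +0.2 kcal/mol of zero-point energy and thermal enthalpy. Across all classes, over 17,607 computed steps in which one molecule becomes another (none larger than 26 non-hydrogen atoms), +0.1 kcal/mol is the median correction, and from -1.6 kcal/mol to +3.1 kcal/mol lie four in five; where no class is known, the rule by the count of molecules adds nothing to the electronic reaction energy; keep a margin of 3.0 kcal/mol. Within the class, over 99 counted steps, the correction has its median at +1.4 kcal/mol; +0.6 kcal/mol to +2.5 kcal/mol holds four of five; this step lies inside that range. For a further step of the class: add 1.4 kcal/mol to its electronic reaction energy to obtain the one in free energy; margin 1.1 kcal/mol (how far that range reaches from its median: at least four in five of the counted steps stay within that margin); it is the correction's spread that the margin measures: how accurate the reaction energy is at this level is another matter; the class's margin, 1.1 kcal/mol, is more than half of its median correction's 1.4 kcal/mol: the class's rule tells the sign of the correction rather than its size. This step by the count of molecules: -17.2 kcal/mol unchanged, against -15.9 kcal/mol from the calculation, a gap of 1.3 kcal/mol, inside the count's margin of 3.0 kcal/mol. By the class's rule the estimate is -17.2 kcal/mol plus 1.4 kcal/mol, or -15.8 kcal/mol: a gap of 0.1 kcal/mol to the computed -15.9 kcal/mol, inside that rule's margin of 1.1 kcal/mol; on this step the class's rule is the closer of the two.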